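Which bonds have to be made and broken in `C/[N+:4]([CH2-:5])=[CH:6]\C#N.CN(C)[CH:3]=[CH2:2]>>CN(C)[C@H:3]1[CH2:5][N:4](C)[C@H:6](C#N)[CH2:2]1`? C6-C2 forms and C5-C3 forms, so two new carbon-carbon bonds appear, and no bond breaks outright. C2-C3 drops to a single bond.

Now take the partners one at a time. What does the azomethine ylide `[CH2-:5]/[N+:4](C)=[CH:6]/C#N` look like as drawn? Its reacting chain runs C5, N4, C6. C5 is a methylene end with a formal minus charge, N4 carries a formal plus charge and a methyl group, and N4 is doubly bonded to C6, which holds one hydrogen and the cyano group. And the enamine `[CH2:2]=[CH:3]N(C)C`? It offers two alkene carbons: C2 is the unsubstituted methylene end, and C3 carries one hydrogen and the dimethylamino group.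

Which end meets which? Read the product `CN(C)[C@@H:3]1[CH2:2][C@@H:6](C#N)[N:4](C)[CH2:5]1` around its ring, starting from N4: you pass C5, C3, C2 and C6, and you are back at N4. The chain of three atoms from one partner and the two alkene carbons from the other have closed a five-membered ring. C3, with its dimethylamino group, is bonded to C5, and C6, with its cyano group, is bonded to C2, so C2 stands between the two substituted ring carbons. The product bears no formal charges, and N4 has three single bonds: to C5, to C6 and to its methyl group. C3 and C6 are stereocentres in the product, each with one hydrogen. The saddle point of this step has the exo shape.

How high is the barrier to that saddle point? No structure was relaxed in a solvent: each number there rests on single points at the gas-phase geometries and is set against the gas phase; energies are electronic, at B3LYP-D3(BJ)/def2-SVP, the barrier counted from the complex of the two partners; 0.5 kcal/mol or less counts as about the same. The calculation gives this cycloaddition a barrier of 12.3 kcal/mol in the gas phase. With the conductor-like model, acetonitrile raises the barrier by 1.8 kcal/mol; toluene raises it by 0.8 kcal/mol. With SMD, acetonitrile raises the barrier by 1.8 kcal/mol; toluene raises it by 0.7 kcal/mol. Which of the two continuum models is used, the conductor-like one or SMD, moves the barrier by no more than 0.5 kcal/mol for either solvent. Charges are IAO charges. The labelled atoms as drawn are C2 and C3 of the enamine and C5, N4 and C6 of the azomethine ylide: C6-C2 and C5-C3 are the bonds that form, and C2-C3 drops to a single bond. The labelled atoms bear 0.23 e less charge, whatever its sign, at the transition state than at the reactant end of the path. In every 100 steps computed alike whose labelled atoms bear over 0.10 e less charge, signs aside, at the transition state, acetonitrile in the conductor-like model lowers the barrier in 31, raises it in 32 and leaves it about the same in 37: this step belongs to the 32 with the higher barrier; in SMD acetonitrile raises this step's barrier.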